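The problem as it is set concerns a single rearrangement, `C=[C:2]1[O:6][C@:4]1(O)[NH:5]N>>C=[C:2]([C:4](O)=[O:6])[NH:5]N`, in which one molecule gives one molecule. How high is the barrier, and what are the lengths of N5-C4, C2-O6 and N5-C2 at the transition state? The convention for the answer is this: unless something else is named, an energy here is an electronic energy at B3LYP-D3/TZVP in the gas phase, and a barrier is counted from the reactant as the data set optimised it on its own. The saddle point and the energies, at B3LYP-D3/TZVP, come from the RGD1 data set, which assigned the saddle point to this reaction with a trained classifier and reports no path followed from it at a DFT level; ours, on the data set's geometries, are the bond orders and charges, at B3LYP-D3(BJ)/def2-SVP. The data set lists this step in the opposite direction: the side told here as the reactant is the one that it lists as the product, and the barrier told here is counted from the data set's own energies of the saddle point and of that side.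

The solution begins with the drawn structures. The reactant `C=[C:2]1[O:6][C@:4]1(O)[NH:5]N` holds a three-membered ring made of C2, O6 and C4. C2 carries the exocyclic methylene group. C4 carries a hydroxyl group and the hydrazino group, which is attached through N5. In the product `C=[C:2]([NH:5]N)[C:4](=[O:6])O` the ring is gone, N5 is bonded to C2, and C4 has become the carbon of a carboxylic acid group. Setting the two pictures side by side gives the list of changes. N5-C4 breaks. C2-O6 breaks. N5-C2 forms. C4-O6 rises to a double bond. The four reacting atoms, C2, O6, C4 and N5, make up a ring of four atoms at the transition state.

Three questions remain for a solver: how high the barrier is, what length C2-O6 has at the saddle point, and what length N5-C2 has there.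

On the barrier, the forecaster reasoned that C4 is a masked carbonyl carbon, and that exchanging the small ring for a carboxylic acid group should pull the reaction strongly toward the product. It thought that the lone pair on nitrogen could bridge both carbons, which should make the hydrazino group a reasonable migrating group. Against this, the forecaster argued that two bonds break while only one forms, and that a three-centred nitrogen bridge to an alkene carbon would be costly. The forecaster concluded that ring opening and carbonyl formation would keep the barrier in check.

For this case the calculation gives a barrier of 46.1 kcal/mol in electronic energy at B3LYP-D3/TZVP in the gas phase (above the reactant as the data set optimised it on its own). On the barrier height: the blind forecast of 33.0 kcal/mol for the barrier in electronic energy at B3LYP-D3/TZVP in the gas phase (above the reactant as the data set optimised it on its own) came out 13.1 kcal/mol too low. The thermodynamic side of the argument is covered by a reaction energy in electronic energy at B3LYP-D3/TZVP in the gas phase (between the molecules of the two sides, each as the data set optimised it on its own) that comes to -47.9 kcal/mol. For the back reaction the calculation gives a reverse barrier of 94.0 kcal/mol in electronic energy at B3LYP-D3/TZVP in the gas phase (above the product as the data set optimised it on its own).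

On the geometry, the forecaster pictured a bridged saddle point in which nitrogen would be partly bonded to both carbons while the ring oxygen would swing toward its double bond with C4. It expected the ring carbon-oxygen bond to be stretched, and it expected the new carbon-nitrogen contact to be the longer of the two, since the forecaster thought that bond formation would come behind ring opening.

The calculated saddle point shows 1.50 Å for N5-C4 and 2.19 Å for C2-O6 and 2.20 Å for N5-C2 at the transition state. On the breaking ring bond: the forecast of 1.98 Å for C2-O6 came out 0.21 Å too short. On the forming bond: the forecast of 2.05 Å for N5-C2 came out 0.15 Å too short, which counts as a hit.

Lengths alone do not say how much of each bond has changed, and a second measure is needed; by bond order is meant the Wiberg bond order in the IAO basis, by charge the IAO charge, at B3LYP-D3(BJ)/def2-SVP on the data set's geometries. At the saddle point the calculation gives a bond order of 0.34 for C2-O6 at the transition state and a bond order of 0.33 for N5-C2. The bond from nitrogen to its original carbon shows a bond order of 0.82 for N5-C4, and the bond from that carbon to oxygen shows a bond order of 1.24 for C4-O6. Expressed as shares of each bond's change: C2-O6 stands at 71% of its change in bond order, and N5-C2 stands at 28% of its change in bond order. For the remaining bond, N5-C4 stands at 21% of its change in bond order. On the two breaking bonds: at the transition state, C2-O6 is further along than N5-C4. On ring opening against bond formation at C2: at the transition state, N5-C2 is less advanced than C2-O6. Averaged over the set, the three forming and breaking bonds have made 40% of their change in bond order on average at the transition state, and this is a central transition state.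

Answer: a barrier of 46.1 kcal/mol in electronic energy at B3LYP-D3/TZVP in the gas phase (above the reactant as the data set optimised it on its own); N5-C4 at 1.50 Å and C2-O6 at 2.19 Å and N5-C2 at 2.20 Å at the transition state.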